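The bonds I have to make in `C/[CH:8]=[N+:3](/C)[O-:2].COC(=O)OC[C:9]#[CH:4]>>COC(=O)OC[C:9]1=[CH:4][C@H:8](C)[N:3](C)[O:2]1` are C8-C4 and O2-C9. None of the drawn bonds is lost outright. C8-N3 drops to a single bond. C4-C9 is triple in the alkyne and double in the product. As drawn, from left to right, this step is a 1,3-dipolar cycloaddition of a nitrone to an alkyne.

I read the atoms off. C8 is the nitrone carbon with its methyl group. O2 is the nitrone oxygen. C4 is the terminal alkyne carbon, and C9 carries the carbonate side chain. At the saddle point the reacting atoms form a ring of five atoms.

Now the geometry. The saddle point and the minima on both sides were optimised at B3LYP-D3(BJ)/def2-SVP. Every other level here is a single point on those geometries. My questions are plain. How high is the barrier at the geometry's own level? What does each other level give for this saddle point? How far does each stand from the geometry's own level?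

I fix the convention now: barriers are counted from the separated molecules; unless something else is named they are given in electronic energy, in the gas phase, at B3LYP-D3(BJ)/def2-SVP.

I begin with a barrier above the separated molecules, in electronic energy at B3LYP-D3(BJ)/def2-SVP in the gas phase that comes to 5.7 kcal/mol. Then I swap the basis set alone, and on those same geometries I get a barrier above the separated molecules, in electronic energy at B3LYP-D3(BJ)/6-31G(d)//B3LYP-D3(BJ)/def2-SVP in the gas phase that comes to 4.7 kcal/mol. Next comes a second functional on the basis set of the geometry, with a barrier above the separated molecules, in electronic energy at PBE0-D3(BJ)/def2-SVP//B3LYP-D3(BJ)/def2-SVP in the gas phase that comes to 4.3 kcal/mol. A third functional comes with two basis sets. One yields a barrier above the separated molecules, in electronic energy at M06-2X/6-31G(d)//B3LYP-D3(BJ)/def2-SVP in the gas phase that comes to 7.1 kcal/mol. The other yields a barrier above the separated molecules, in electronic energy at M06-2X/6-311+G(d,p)//B3LYP-D3(BJ)/def2-SVP in the gas phase that comes to 10.4 kcal/mol. The fourth functional yields a barrier above the separated molecules, in electronic energy at ωB97X-D/6-311+G(d,p)//B3LYP-D3(BJ)/def2-SVP in the gas phase that comes to 11.8 kcal/mol.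

Now the two ends of the path, in the same sequence. I start from a -51.2 kcal/mol reaction energy between the separate, relaxed molecules of the two sides, in electronic energy at B3LYP-D3(BJ)/def2-SVP in the gas phase, then take a -53.1 kcal/mol reaction energy between the separate, relaxed molecules of the two sides, in electronic energy at B3LYP-D3(BJ)/6-31G(d)//B3LYP-D3(BJ)/def2-SVP in the gas phase. The second functional brings a -58.2 kcal/mol reaction energy between the separate, relaxed molecules of the two sides, in electronic energy at PBE0-D3(BJ)/def2-SVP//B3LYP-D3(BJ)/def2-SVP in the gas phase. The third brings a -56.9 kcal/mol reaction energy between the separate, relaxed molecules of the two sides, in electronic energy at M06-2X/6-31G(d)//B3LYP-D3(BJ)/def2-SVP in the gas phase, and with its other basis set a -49.6 kcal/mol reaction energy between the separate, relaxed molecules of the two sides, in electronic energy at M06-2X/6-311+G(d,p)//B3LYP-D3(BJ)/def2-SVP in the gas phase. The fourth brings a -49.3 kcal/mol reaction energy between the separate, relaxed molecules of the two sides, in electronic energy at ωB97X-D/6-311+G(d,p)//B3LYP-D3(BJ)/def2-SVP in the gas phase.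

Back to the barrier, and I set each level against the geometry's own. From B3LYP-D3(BJ)/def2-SVP to B3LYP-D3(BJ)/6-31G(d)//B3LYP-D3(BJ)/def2-SVP the barrier, counted from the separated molecules, moves by 1.0 kcal/mol, which counts as about the same; both barriers are in electronic energy in the gas phase. I take the second functional next. From B3LYP-D3(BJ)/def2-SVP to PBE0-D3(BJ)/def2-SVP//B3LYP-D3(BJ)/def2-SVP the barrier, counted from the separated molecules, falls by 1.4 kcal/mol; both barriers are in electronic energy in the gas phase. The third functional has two entries. From B3LYP-D3(BJ)/def2-SVP to M06-2X/6-31G(d)//B3LYP-D3(BJ)/def2-SVP the barrier, counted from the separated molecules, rises by 1.4 kcal/mol; both barriers are in electronic energy in the gas phase. From B3LYP-D3(BJ)/def2-SVP to M06-2X/6-311+G(d,p)//B3LYP-D3(BJ)/def2-SVP the barrier, counted from the separated molecules, rises by 4.7 kcal/mol; both barriers are in electronic energy in the gas phase. That leaves the fourth functional. From B3LYP-D3(BJ)/def2-SVP to ωB97X-D/6-311+G(d,p)//B3LYP-D3(BJ)/def2-SVP the barrier, counted from the separated molecules, rises by 6.1 kcal/mol; both barriers are in electronic energy in the gas phase.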